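Which bonds have to be made and which broken, atom label by atom label, in `O=c1o[cH:4][cH:1][cH:3][cH:7]1.CO/[CH:8]=[CH:6]/C#N>>CO[C@@H:8]1[C@@H:7]2C(=O)O[C@@H:4]([CH:1]=[CH:3]2)[C@H:6]1C#N`? The step drawn here, read from left to right, is a Diels-Alder reaction of a 2-pyrone with an alkene. C7-C8 and C4-C6 are the two new bonds on the product side, and no pair of bonded atoms comes apart outright. C8-C6 drops to a single bond. C1-C4 and C7-C3 each drop to a single bond as well, and C3-C1 rises to a double bond. The left side holds two molecules. One is the pyrone, a six-membered ring with one ring oxygen and a carbonyl carbon bonded to it. In that ring the oxygen also carries C4, the carbonyl carbon also carries C7, and C4, C1, C3 and C7 run in a row between them. The other is an open-chain alkene with a methoxy group on C8 and a cyano group on C6, trans across the double bond as drawn. C4, C7, C8 and C6 each carry one hydrogen. The right side is one bicyclic lactone. Its bridgeheads, C7 and C4, are linked by the carbonyl carbon and ring oxygen, by C3-C1, and by C8-C6. It is drawn as a single stereoisomer, with C4, C6, C7 and C8 as stereocentres. The two levels differ in how the energy is computed, not in the structures: the geometries are those of B3LYP-D3(BJ)/def2-SVP; a reaction energy is the difference between the separate, relaxed molecules of the two sides; all energies are electronic energies in the gas phase. At B3LYP-D3(BJ)/def2-SVP this step's reaction energy is -16.1 kcal/mol; at ωB97M-V/def2-TZVP it is -22.9 kcal/mol: a shift of -6.8 kcal/mol. In this class, with 317 steps counted, the shift has a median of -5.2 kcal/mol, eight of ten from -6.4 kcal/mol to -4.2 kcal/mol; this step is among those counted and lies under that span. Given a further step of the class, the estimate of the reaction energy at ωB97M-V/def2-TZVP is the value at B3LYP-D3(BJ)/def2-SVP less 5.2 kcal/mol, with a margin of 1.2 kcal/mol, as far as that span reaches from the median; the margin tells how well the one level can stand in for the other in this class, not how accurate either is. This step by the rule: -16.1 kcal/mol less 5.2 kcal/mol comes to -21.3 kcal/mol; at ωB97M-V/def2-TZVP the calculation gives -22.9 kcal/mol; the difference, 1.6 kcal/mol, is outside the margin.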